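Let us start with what you can read straight off the board, and keep both drawings in front of you throughout. Here is the first molecule, `O=C1CC[N+:4](=[CH2:2])[N-:6]1`. You see a five-membered ring with a carbonyl group in it. Two neighbouring ring nitrogens are labelled N4 and N6. N4 carries a formal plus charge and is doubly bonded to a methylene group outside the ring, whose carbon is C2. Notice that C2 bears two hydrogens and no other substituent. N6 carries a formal minus charge and sits directly on the carbonyl carbon. Two ring methylene groups link N4 to that same carbonyl carbon.

Now the partner, `c1csc([C:5]#[CH:9])c1`. This is a terminal alkyne: C9 bears a hydrogen, and C5 bears a thienyl ring. What does that give you? Each molecule offers two reacting ends, C2 and N6 on one side, C5 and C9 on the other, and there are two ways of pairing them.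

Pair them one way and you get `O=C1CC[N+:4](=[CH2:2])[N-:6]1.c1csc([C:5]#[CH:9])c1>>O=C1CC[N:4]2[CH2:2][CH:9]=[C:5](c3cccs3)[N:6]12`. Here C2-C9 and N6-C5 are the new bonds, and C2-N4 drops to a single bond. The carbon with the thienyl ring ends up on nitrogen, and this branch goes by the name substituted carbon at nitrogen. Pair them the other way and you get `O=C1CC[N+:4](=[CH2:2])[N-:6]1.c1csc([C:5]#[CH:9])c1>>O=C1CC[N:4]2[CH2:2][C:5](c3cccs3)=[CH:9][N:6]12`. Here C2-C5 and N6-C9 are the new bonds, and again C2-N4 drops to a single bond. The carbon with the thienyl ring ends up on C2, and this branch goes by the name substituted carbon at carbon. On either branch the triple bond of the alkyne ends up as a double bond.

Which pairing would you back from the structures alone? The forecaster reasoned that the acyl group on N6 would pull density toward the carbonyl oxygen, and mistakenly took this to leave the larger lobe of the highest occupied orbital on C2, when in an azomethine imine like this one the larger lobe lies on the end nitrogen, N6. It reasoned that the thienyl ring would conjugate with the alkyne and shrink the lobe of the lowest unoccupied orbital on C5. That would leave the larger lobe on C9. On the forecaster's premises, the matched pairing should then be C2 with C9 and N6 with C5. The forecaster expected that the substituted carbon at nitrogen path would have the lower barrier.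

Here the level is ωB97M-V/def2-TZVP//B3LYP-D3(BJ)/def2-SVP in the gas phase, energies are told in electronic energy and a barrier is measured from the separated molecules, save where something else is named. The blind forecast that the substituted carbon at nitrogen path would have the lower barrier does not hold: the barrier in electronic energy above the separated molecules at ωB97M-V/def2-TZVP//B3LYP-D3(BJ)/def2-SVP in the gas phase on the substituted carbon at nitrogen path, 9.3 kcal/mol, and that on the substituted carbon at carbon path, 9.9 kcal/mol, are about the same.

Next, the saddle points. By bond order is meant the Wiberg bond order in the IAO basis, by charge the IAO charge, at B3LYP-D3(BJ)/def2-SVP. What do the two structures look like? Take the branch that joins C2 to C9. Its optimised structure has 2.10 Å for C2-C9 and 2.62 Å for N6-C5 at the transition state of the substituted carbon at nitrogen path. Now take the branch that joins C2 to C5. Here the calculation finds 2.30 Å for C2-C5 and 2.14 Å for N6-C9 at the transition state of the substituted carbon at carbon path. The transition state is early in both paths.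

Where does that leave the two heights? The barrier in electronic energy above the separated molecules at ωB97M-V/def2-TZVP//B3LYP-D3(BJ)/def2-SVP in the gas phase of the substituted carbon at carbon path and that of the substituted carbon at nitrogen path lie 0.6 kcal/mol apart, which counts as about the same. The substituted carbon at nitrogen path and the substituted carbon at carbon path lie too close to name a winner.

What, then, differs between the two saddle points? Look at each pair of forming bonds in turn. At the transition state of the substituted carbon at nitrogen path, C2-C9 is further along than N6-C5. On the other branch, C2-C5 and N6-C9 are about equally far along at the transition state of the substituted carbon at carbon path. Turn next to the nitrogen that carries the formal minus charge in the drawing, where the charge on N6 at the transition state of the substituted carbon at nitrogen path, -0.32 e, is more negative than that at the transition state of the substituted carbon at carbon path, -0.27 e. At the alkyne carbons, the optimised structure of the one branch has C5 with a charge of -0.01 e at the transition state of the substituted carbon at nitrogen path and C9 with a charge of -0.25 e. Its counterpart has C5 with a charge of -0.11 e at the transition state of the substituted carbon at carbon path and C9 with a charge of -0.16 e.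

And what of the two products? The reaction energy in electronic energy between the separate, relaxed molecules of the two sides at ωB97M-V/def2-TZVP//B3LYP-D3(BJ)/def2-SVP in the gas phase on the substituted carbon at nitrogen path, -57.6 kcal/mol, is higher than that on the substituted carbon at carbon path, -59.9 kcal/mol. One more pair of barriers remains for you to read. The barrier in electronic energy above the separated molecules at B3LYP-D3(BJ)/def2-SVP in the gas phase on the substituted carbon at nitrogen path, 2.6 kcal/mol, is lower than that on the substituted carbon at carbon path, 5.6 kcal/mol.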